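Notes to self on the ring closure of `C[C:1](=[O:4])/[C:3](C)=[CH:5]/C` to `C[C:1]1=[C:3](C)[CH:5](C)[O:4]1`. Start from the bonds. One new bond: C5-O4 forms. Nothing breaks outright. The other three changes are shifts of bond order inside the same chain of atoms. C1-O4 drops to a single bond. C3-C5 drops to a single bond. C1-C3 rises to a double bond. That is the whole list: four bonds, four reacting atoms.

Reading the connectivity off the drawing: O4 is double-bonded to C1, C1 is single-bonded to C3, C3 is double-bonded to C5. So O4 and C5 are the two ends of a four-atom chain, and joining them closes a ring of four atoms, O4, C1, C3 and C5. Each of the three carbons in that ring carries one methyl group, in the reactant and in the product alike; C5 also keeps its one hydrogen. The product has the ring oxygen bonded to both C1 and C5, with the remaining double bond inside the ring. The transition state has the same topology, the reacting atoms arranged as a ring of four.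

Questions to carry along the path. Where does the transition state lie within the stretch in which the bonds change? How long is the contact between the two chain ends there, and how much bond order does it have? How high is the top? Does the path go through in one go or in parts? And where do energy and bond stand at the product end of the stretch?

Conventions before any number. For energies, barriers are counted from the minimum at the reactant end of the path; unless something else is named they are given in electronic energy, in the gas phase, at B3LYP-D3(BJ)/def2-SVP. For bonding, the bond orders are of Wiberg's kind, in the IAO basis.

On the question of parts, the path runs in one stage. For the location of the top, the transition state comes at 50% of the stretch of the path in which the bonds change, and judged by how far the bond changes have come, the transition state is central.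

Now to that point itself. The thing to look at in the molecule is the gap between the carbonyl oxygen and the methyl-bearing alkene end, the one bond that is being made from nothing. The calculation gives the following for the top of the path: 50% into the stretch of the path in which the bonds change, the electronic energy at B3LYP-D3(BJ)/def2-SVP in the gas phase stands at 49.5 kcal/mol above the minimum at the reactant end of the path; C5-O4 is 1.98 Å long (bond order 0.52). As a cross-check on the new bond alone, C5-O4 reaches half of its change at 48% of the stretch of the path in which the bonds change.

For the height of the step, the calculation gives a barrier of 49.5 kcal/mol in electronic energy above the minimum at the reactant end of the path at B3LYP-D3(BJ)/def2-SVP in the gas phase. Single points on the same geometries give a barrier of 49.2 kcal/mol in electronic energy above the minimum at the reactant end of the path at ωB97M-V/def2-TZVP//B3LYP-D3(BJ)/def2-SVP in the gas phase.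

What to look at next: the far end of the stretch, where the four-membered ring is drawn closed. Same two things to read there, the length and order of the ring-closing bond and the energy relative to the starting enone. According to the calculation, 99% into the stretch of the path in which the bonds change, the electronic energy at B3LYP-D3(BJ)/def2-SVP in the gas phase stands at 36.4 kcal/mol above the minimum at the reactant end of the path; C5-O4 is 1.61 Å long (bond order 0.85).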